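In `C[C@:8]1(C2OCCO2)[CH2:4][C:2](=O)[O:1]1>>C[C:8](C1OCCO1)=[CH2:4].O=[C:2]=[O:1]`, the bonds that have to be broken are C4-C2 and C8-O1, while C4-C8 and O1-C2 each rise to a double bond. As drawn, from left to right, this step is a loss of carbon dioxide from a beta-lactone ([2+2] cycloreversion to an alkene). The reactant `C[C@:8]1(C2OCCO2)[CH2:4][C:2](=O)[O:1]1` contains a four-membered ring, and the ring runs from C8 through O1, C2 and C4 back to C8. O1 is the ring oxygen, joined to C8 on one side and to C2 on the other. C2 is a carbonyl carbon and carries a second oxygen outside the ring. C4 is a methylene carbon with two hydrogens, between C2 and C8. C8 is the stereocentre of the drawing and carries a methyl group and a dioxolane ring, attached through the dioxolane carbon that stands between its two oxygens. The product side holds two separate molecules. The alkene `[CH2:4]=[C:8](C)C1OCCO1` has C4 as its terminal methylene carbon, and C8 bears the methyl group and the dioxolane ring as its two substituents. The stereocentre of the drawing is gone at C8. The other product, carbon dioxide `O=[C:2]=[O:1]`, has C2 at its centre, with O1 on one side and the former carbonyl oxygen on the other. Both levels are run on one set of geometries, from B3LYP-D3(BJ)/def2-SVP; each reaction energy is taken between the separate, relaxed molecules of the two sides; the comparison is of electronic energies in the gas phase. This step's reaction energy is -8.0 kcal/mol at B3LYP/def2-SVP and -3.9 kcal/mol at B3LYP-D3(BJ)/def2-SVP, a shift of +4.1 kcal/mol. For this class (172 counted steps), the median shift is +4.2 kcal/mol, with eight of ten between +3.4 kcal/mol and +4.8 kcal/mol; this step is among those counted and lies inside that span. For a further step of this class, add 4.2 kcal/mol to its reaction energy at B3LYP/def2-SVP to estimate the one at B3LYP-D3(BJ)/def2-SVP, usually to within 0.8 kcal/mol (how far that span reaches from its median); it is the shift's spread that the margin measures: how near either level comes to the true value is another matter. For this step the rule yields -8.0 kcal/mol plus 4.2 kcal/mol, that is -3.8 kcal/mol, where B3LYP-D3(BJ)/def2-SVP gives -3.9 kcal/mol; the two values lie 0.1 kcal/mol apart, inside the margin.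

How often such an estimate holds was counted on some computed cases of the class; for further cases it may hold less often.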